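Question: describe, along its computed path, how `[H]/N=[CH:3]\[C:1]([C-:2]=[NH2+:9])=[N:6]\[H]` turns into `[H]/N=[CH:3]\[C:2](=[C:1]=[NH:6])[NH2:9]`, and state where the transition state lies and how high the barrier is.

The bond to be made is C2-C3, and the bond to be given up is C3-C1. C3 is the carbon of the imine group that carries one hydrogen. In the reactant it is attached to C1, the carbon that also holds the double bond to N6 and the link to C2. C2 bears a formal negative charge and is drawn with a double bond to N9, which bears the formal positive charge and two hydrogens. In the product C3 is attached to C2, N9 is a plain amino group on C2, and no formal charges are left. The whole imine group therefore moves from one carbon to its neighbour. Three further bonds adjust. C2-N9 drops to a single bond. C2-C1 rises to a double bond. For N6-C1, drawn double on both sides, the drawings show nothing. C1, C2 and C3 form a ring of three atoms at the transition state, while the changing bonds to N9 and N6 lie outside that ring.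

What remains open are these questions. How long are the two bonds to C3 at the start of the stretch in which the bonds change, and what is the energy there? Where on that stretch does the transition state come? At which points do the two bonds to C3 reach the middle of their change? How high is the barrier? Does the path pause anywhere?

Two conventions are needed for the answer: the bond orders are of Wiberg's kind, in the IAO basis; and energies are given in electronic energy at B3LYP-D3(BJ)/def2-SVP in the gas phase, unless something else is named, and a barrier is counted from the minimum at the reactant end of the path.

Begin at the reactant end and look at the triangle of C1, C2 and C3, in particular at the distance from C3 to each of the other two carbons. 1% into the stretch of the path in which the bonds change, the electronic energy at B3LYP-D3(BJ)/def2-SVP in the gas phase stands at 7.9 kcal/mol above the minimum at the reactant end of the path; C2-C3 is 2.37 Å long (bond order 0.03), C3-C1 is 1.52 Å long (0.93).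

The next thing to locate is the top of the path. In the calculation, the transition state comes at 42% of the stretch of the path in which the bonds change, and judged by how far the bond changes have come, the transition state is central.

How do the two bonds to C3 stand on the same scale? For the bond being given up, C3-C1 reaches half of its change at 41% of the stretch of the path in which the bonds change. For the bond being made, C2-C3 reaches half of its change at 47% of that stretch.

Is there a resting place between the two events? The computed profile has none to offer: the path runs in one stage.

Beyond the top, look again at the same triangle, now asking which carbon holds the imine group and where the energy stands relative to the start. 75% into the stretch of the path in which the bonds change, the electronic energy at B3LYP-D3(BJ)/def2-SVP in the gas phase stands at 1.1 kcal/mol below the minimum at the reactant end of the path; C2-C3 is 1.53 Å long (bond order 0.92), C3-C1 is 2.12 Å long (0.08).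

That leaves the height of the climb. The optimised saddle point corresponds to a barrier of 27.5 kcal/mol in electronic energy above the minimum at the reactant end of the path at B3LYP-D3(BJ)/def2-SVP in the gas phase. An energy evaluation on the same geometries yields a barrier of 28.8 kcal/mol in electronic energy above the minimum at the reactant end of the path at ωB97M-V/def2-TZVP//B3LYP-D3(BJ)/def2-SVP in the gas phase.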